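What do the drawn structures say before any energy is known? In `C[N:1]=[N+:9]=[N-:2]` the nitrogen N1 carries a methyl group, N9 sits in the middle, and N2 is the free end. In `COC(=O)[C:3]#[C:4]C(F)(F)F` the carbon C3 bears the ester group and C4 bears the trifluoromethyl group. The product `COC(=O)[c:3]1[n:1](C)[n:9][n:2][c:4]1C(F)(F)F` is a five-membered ring. N1-C3 forms and N2-C4 forms, and nothing in the drawing is broken outright.

How high a climb would one guess from this alone? The forecaster reasoned that both groups on the triple bond pull electron density out of it, and that this should ease the addition compared with a plain alkyne. It reasoned that bending the two linear partners should keep the barrier from falling much further. For the reaction energy, the forecaster argued that two pi bonds would be traded for two strong sigma bonds in a stabilised ring. It thought that the neighbouring groups on the ring should take back a small part of the release.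

Which number is meant by the barrier has to be fixed before any is quoted: unless something else is named, an energy here is an electronic energy at ωB97M-V/def2-TZVP on geometries from B3LYP-D3(BJ)/def2-SVP in the gas phase, and a barrier is counted from the separated molecules. For this saddle point the calculation gives a 12.8 kcal/mol barrier in electronic energy above the separated molecules at ωB97M-V/def2-TZVP//B3LYP-D3(BJ)/def2-SVP in the gas phase. On the height of the climb, the blind forecast of 16.0 kcal/mol for the barrier in electronic energy above the separated molecules at ωB97M-V/def2-TZVP//B3LYP-D3(BJ)/def2-SVP in the gas phase came out 3.2 kcal/mol too high. The blind forecast of -55.0 kcal/mol for the reaction energy in electronic energy between the separate, relaxed molecules of the two sides at ωB97M-V/def2-TZVP//B3LYP-D3(BJ)/def2-SVP in the gas phase came out 30.1 kcal/mol too high.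

From where else can one count? The two partners form a complex, and from that starting point the same saddle point shows an 18.2 kcal/mol barrier in electronic energy above the complex of the two partners at ωB97M-V/def2-TZVP//B3LYP-D3(BJ)/def2-SVP in the gas phase. What does the geometry's own level say about the two zeros? There, counted from the complex of the two partners the barrier in electronic energy at B3LYP-D3(BJ)/def2-SVP in the gas phase is 7.4 kcal/mol higher than counted from the separated molecules. One caution: in a basis of this size each partner borrows the other's basis functions once the two are close, which lowers the complex and the transition state by a few kcal/mol against the separated molecules (basis-set superposition).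

What do other levels make of the same geometries? Side by side, with the saddle point and the minima on both sides kept as optimised at B3LYP-D3(BJ)/def2-SVP, the barrier in electronic energy above the separated molecules in the gas phase comes to 7.7 kcal/mol at B3LYP-D3(BJ)/def2-SVP, 13.9 kcal/mol at B3LYP/6-31G(d), 12.1 kcal/mol at B3LYP-D3(BJ)/def2-TZVP, 10.6 kcal/mol at M06-2X/6-31G(d) and 12.8 kcal/mol at ωB97M-V/def2-TZVP.

What does a surrounding medium do? For one model of acetonitrile, going from the gas phase to a conductor-like polarizable continuum model of acetonitrile at B3LYP-D3(BJ)/def2-SVP, in electronic energy, raises the barrier, counted from the separated molecules, by 1.5 kcal/mol. For a model of toluene, going from the gas phase to the SMD (solvation model based on density) continuum model of toluene at B3LYP-D3(BJ)/def2-SVP, in electronic energy, moves the barrier, counted from the separated molecules, by 0.1 kcal/mol, which counts as about the same.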